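Cyclopropyl member: `c1ccc([C:8]2=[N:2][C@H:4](C3CC3)[CH2:6]2)cc1>>c1ccc([C:8](/[N:2]=[CH:4]\C2CC2)=[CH2:6])cc1`. Formyl member: `O=C[C@@H:4]1[CH2:6][C:8](c2ccccc2)=[N:2]1>>O=C/[CH:4]=[N:2]\[C:8](c1ccccc1)=[CH2:6]`.

The two reactions shown share their class: either one, taken from left to right as drawn, is a four-electron ring opening of a 1-azetine.

The single change between the two: the group on C4, a cyclopropyl ring in the cyclopropyl member and a formyl group in the formyl member. The labelled atoms are common to both reactions, so the bond changes get told once. On the left-hand side of each reaction stands a four-membered ring with one double bond in it. Going round, its atoms are C4, C6, C8 and N2, and the double bond joins C8 and N2. On the right-hand side stands an open chain, C6, C8, N2, C4 in a row, with C6 as a methylene end. C6-C4 breaks, and that is what opens the ring. C6-C8 rises to a double bond. N2-C4 rises to a double bond. C8-N2 drops to a single bond. The changed group sits directly on C4, on both sides of both reactions, and C4 is one of the two atoms of the broken bond. The formyl group is bound to C4 through its carbon, the cyclopropyl ring through one of its ring carbons. On the left C4 is a ring atom bonded to C6 and N2; on the right it is the chain carbon double-bonded to N2.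

The structures of reactants and products were optimised once, at B3LYP-D3(BJ)/def2-SVP, and both levels use them; which member has the lower, that is the more negative, reaction energy is said only for differences above 1.0 kcal/mol; gas phase and electronic energy are common to the four reaction energies; right-hand side less left-hand side, taken between the reactant and the product, each at its lowest located minimum: that is either member's reaction energy.

Taken at B3LYP/def2-SVP, the reaction energy is -3.3 kcal/mol in the cyclopropyl member's case and 0.4 kcal/mol in the formyl member's: the cyclopropyl member is lower in reaction energy by 3.7 kcal/mol.

The reaction energies at B3LYP-D3(BJ)/def2-SVP are -4.6 kcal/mol (the cyclopropyl member) and -0.9 kcal/mol (the formyl member): the cyclopropyl member is lower in reaction energy by 3.7 kcal/mol.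

Subtracting the cyclopropyl member's reaction energy from the formyl member's gives the energy of a formal exchange: the formyl member's reaction forwards, the cyclopropyl member's backwards.

The cyclopropyl member's reaction energy shifts by -1.3 kcal/mol between B3LYP/def2-SVP and B3LYP-D3(BJ)/def2-SVP; the formyl member's shifts by -1.3 kcal/mol: the difference stays at +3.7 kcal/mol, the same to the tenth.

For this class the count runs over 399 pairs, which draw on 336 reactions: the median shift of a reaction energy is 1.0 kcal/mol in size, the median change of a difference 0.3 kcal/mol; eight in ten differences change by 0.7 kcal/mol or less; for the 312 pairs that can be ranked at B3LYP/def2-SVP, the ranking at B3LYP-D3(BJ)/def2-SVP is the same in 297, reversed in 1 and too close to call in 14; the pairs counted for the class include this pair.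

On a further pair from this class, take the difference at B3LYP-D3(BJ)/def2-SVP to be its value at B3LYP/def2-SVP: within 0.7 kcal/mol of that value eight times out of ten; in 297 of the 312 ranked pairs the lower member stays the same; for a single reaction energy the median shift is 1.0 kcal/mol: at least twice a difference's 0.3 kcal/mol; the accuracy of either level is not what these counts test.

The rule holds exactly here: the difference is the same to the tenth at both settings; the ranking is the same both times: the cyclopropyl member lies lower at B3LYP/def2-SVP and at B3LYP-D3(BJ)/def2-SVP.

How often such an estimate holds was counted on some computed cases of the class; for further cases it may hold less often.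

B3LYP-D3(BJ)/def2-SVP puts the reaction energies too low: on the same geometries ωB97M-V/def2-TZVP gives 0.0 kcal/mol for the cyclopropyl member and +4.3 kcal/mol for the formyl member. In electronic energy the step for the formyl member is therefore uphill, not downhill.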